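The forecaster's first thought went to what the drawn reaction asks of its three partners: `C[C@@H]1[C@@H]([OH:5])CN1c1c(F)cc2c(=O)c(C(=O)O)cn(C3CC3)c2c1F.Cn1cc[n+:2]([C:1](C)=O)c1.CC(=O)[O-:9]>>C[C@@H]1[C@@H]([O:5][C:1](C)=O)CN1c1c(F)cc2c(=O)c(C(=O)O)cn(C3CC3)c2c1F.CC(=O)[OH:9].Cn1cc[n:2]c1`. The forecaster was given the structures, the bonds that change, the method and the questions, but no number.

The change drawn is an acyl transfer from an acyl imidazolium ion to an alcohol, with a carboxylate taking the proton. The substrate holds a four-membered ring that bears a hydroxyl group. In the acetyl methylimidazolium, C1 is the acetyl carbon and is bonded to N2 of the positively charged ring. The acetate carries its negative charge on O9. In the products O5 and C1 are bonded, the former H5 is bonded to O9, and C1 and N2 are no longer bonded.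

How high should the barrier be? The forecaster reasoned that C1 on the cationic ring should be a very strong electrophile. It thought that the methylimidazole should leave as a neutral, stable molecule. The forecaster pictured the reactants in the gas phase as a tightly bound ion pair with acetate against the cation. It expected that this pair would have to reorganise to bring O5 to C1. It expected charge neutralisation to be only partly achieved at the top. The forecaster concluded that the barrier should not vanish.

Where should the proton stand at the top? The forecaster reasoned that an alkoxide would be a much stronger base than acetate, which would keep H5 on O5. It reasoned that bonding to C1 should make O5 sharply more acidic. It expected the highly basic acetate in the gas phase to pull H5 well across. It guessed a proton closer to O9 than to O5, with O5-H5 stretched.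

What does the calculation say on the barrier? The measure is gas-phase electronic energy, from the reactant-side minimum; at the reactant end the molecules lie together as one complex. The source of the coordinates and energies is OrbMol v2, a neural network potential. The potential was trained to match ωB97M-V with def2-TZVPD. The electronic energies were corrected by a small network taught on similar steps at the potential's target DFT level. The climb comes out as an activation barrier of 7.0 kcal/mol. The blind forecast of 12.0 kcal/mol for the barrier turned out 5.0 kcal/mol too high. Across the step there is a reaction energy of -18.3 kcal/mol between the minima at either end, with the products still together as one complex. The barrier is counted from one conformer and arrangement of the partners, and a lower one is not ruled out.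

What happens at C1? The bond orders are Wiberg's, computed with GFN2-xTB. The optimised structures have C1-N2 at 1.45 Å at the start of the path. Next comes C1-N2 measuring 1.50 Å at the saddle point, beside a C1-N2 bond order of 0.85. For the new bond to O5, the calculation gives O5-C1 of length 2.01 Å in the transition state, beside an O5-C1 bond order of 0.30. The ester in the product has O5-C1 at 1.37 Å at the path's end.

How does H5 stand toward O9? The acid among the products has H5-O9 measuring 0.97 Å at the end of the path. The computed saddle point carries an H5-O9 bond order of 0.50 at the saddle, and with it H5-O9 measuring 1.14 Å in the transition state. The forecast of 1.15 Å for H5-O9 came out 0.01 Å too long.

And how does H5 stand toward O5? The hydroxyl group of the substrate shows an O5-H5 separation of 1.01 Å at the start of the path. Its partner figures are an O5-H5 bond order of 0.34 at the saddle point and O5-H5 measuring 1.28 Å in the transition structure. The forecast of 1.28 Å for O5-H5 was right to the printed digit. Zero-point energy is left out of the electronic energies, while a hydrogen moves in this step. The path ends with the imidazole off the carbon, and a shallow adduct in between cannot be ruled out at the reference level.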